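How high is the barrier when both rings of this molecule pass through a common plane? The drawing is `c1c(-n2n[cH:4][c:8]([c:6](c2=O)[Cl:1])-[n:9]2[n:5]nc(C(C)=O)[c:7]2[CH3:3])cccc1`. A five-membered triazole ring is joined through N9 to C8 of a six-membered pyridazinone ring, and the bond N9-C8 is the sole link between them. The triazole ring carries an acetyl group on the carbon bonded to C7. The pyridazinone ring carries a carbonyl group bonded to C6, and a phenyl group on the ring nitrogen beside that carbonyl carbon. The energies and geometries come from OrbMol v2, which is a neural network potential. Every bond stays in place, the start and the end are drawn alike, and rotation about N9-C8 is the whole event. What happens here is a turn about the bond linking two aromatic rings, through the plane. The atoms flanking the bond N9-C8 are C7 and N5 in the five-membered ring, and C4 and C6 in the six-membered ring. Around N9-C8, C7 bears a methyl group, N5 is bare, C6 bears a chlorine and C4 bears a hydrogen.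

The drawing leaves several matters open. How far does the angle between the ring planes travel? How near do the flanking groups come as they pass? Does the bond N9-C8 change its length on the way? What does the passage cost in energy, and does the end lie level with the start?

The angle between the two ring planes moves from about 60° through 0° at the top of the barrier to about 60°. The torsion C7-N9-C8-C6 is 180° at the top of the barrier. In the flat form C7 lines up with C4, and N5 with C6. Where C7 passes C4, the nearest approach is H3···H4 at 2.02 Å, and where N5 passes C6, the nearest approach is N5···Cl1 at 2.84 Å. The geometry at the axis reads as follows. In the starting form N9-C8 is 1.41 Å, at the top of the barrier 1.42 Å, in the final form 1.41 Å, and the angle N5-N9-C8 stays at 119° throughout.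

The energies come last. Values are gas-phase electronic energy, counted from the starting minimum, except where stated. The molecule makes a climb of 10.8 kcal/mol in electronic energy to the saddle point, and the same step carries 12.2 kcal/mol as the free energy of activation at 298 K (Grimme's treatment of low modes). A single starting conformer lies behind the barrier. The end lies at 0.1 kcal/mol in electronic energy against the start, which counts as level. A second flat form, C7 beside C6, was left out. The free energy of the step at 298 K comes to 0.0 kcal/mol. The potential approximates ωB97M-V in def2-TZVPD.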